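Looking at `FC(F)(F)[C:4](/[CH:7]=[CH:8]/CCC[CH:3]=[CH2:6])=[CH2:2]>>FC(F)(F)[C:4]1=[CH:7][C@H:8]2CCC[C@@H:3]2[CH2:6][CH2:2]1`, the forecaster reasoned that the conjugated unit C2, C4, C7, C8 would act as the diene and the terminal vinyl group C3, C6 as the dienophile. The step drawn here, read from left to right, is an intramolecular Diels-Alder reaction.

Note to self, read the drawing slowly. The trifluoromethyl group sits on C4, an inner carbon of the conjugated unit. Three methylene carbons link C8 to C3. Two bonds form. C8-C3 closes a five-membered ring with those three methylene carbons, and C2-C6 closes a six-membered ring made of C2, C4, C7, C8, C3 and C6. Of the old bonds, C7-C4 rises to a double bond, while C8-C7, C4-C2 and C3-C6 each drop to a single bond. The two rings of the product share C8 and C3. The saddle point under study is the trans one, so the ring fusion there is trans.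

Now the forecast, going only on the structures. The forecaster reasoned that the trifluoromethyl group would pull electron density out of the diene and would interact only weakly with the unactivated alkene. It concluded that no strong polarisation would help the reaction along. The barrier should then be that of an essentially unactivated reaction. The tether should lower it a little, and twisting the three-carbon chain into the trans arrangement should raise it. For the geometry, the forecaster argued that the short tether would enforce C8-C3 and make it the more advanced bond. The distal bond C2-C6 should trail, and the forecaster thought that the end bearing the trifluoromethyl group would favour asynchrony. Both bonds should stay long and both new stereocentres should be only partly pyramidalised. From this the forecaster concluded that the transition state would be central.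

On to the calculation, where the path has a single stage. For the energies, the setting, unless another is named: electronic energy, ωB97M-V/def2-TZVP//B3LYP-D3(BJ)/def2-SVP, the gas phase, with a barrier measured from the reactant at its lowest located minimum.

How high is the climb? The calculation gives a barrier that comes to 25.5 kcal/mol above the reactant at its lowest located minimum, in electronic energy at ωB97M-V/def2-TZVP//B3LYP-D3(BJ)/def2-SVP in the gas phase. The blind forecast of 29.0 kcal/mol for the barrier in electronic energy above the reactant at its lowest located minimum at ωB97M-V/def2-TZVP//B3LYP-D3(BJ)/def2-SVP in the gas phase came out 3.5 kcal/mol too high. For the step as a whole, the two ends of the path are separated by a reaction energy of -38.6 kcal/mol between the reactant and the product, each at its lowest located minimum, in electronic energy at ωB97M-V/def2-TZVP//B3LYP-D3(BJ)/def2-SVP in the gas phase.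

Next, the geometry of the saddle point, one forming bond at a time. The optimised structure has a C8-C3 distance of 2.27 Å at the transition state. The forecast of 2.15 Å for C8-C3 came out 0.12 Å too short, which counts as a hit. The second forming bond comes with a C2-C6 distance of 2.23 Å. The forecast of 2.35 Å for C2-C6 came out 0.12 Å too long, which counts as a hit. Set side by side, C2-C6 at the transition state, 2.23 Å, is shorter than C8-C3, 2.27 Å. For scale, the finished bonds have a C8-C3 distance of 1.53 Å at the product end of the path and a C2-C6 distance of 1.54 Å.

How far have the bonds come at the saddle point? For this question, by bond order is meant the Wiberg bond order in the IAO basis, by charge the IAO charge, at B3LYP-D3(BJ)/def2-SVP. The two new bonds stand at a bond order of 0.32 for C8-C3 at the transition state and a bond order of 0.38 for C2-C6. The bonds of the conjugated unit show a bond order of 1.32 for C7-C4, a bond order of 1.51 for C8-C7 and a bond order of 1.48 for C4-C2. In the vinyl group, the computed structure has a bond order of 1.53 for C3-C6. As a share of the whole change, C8-C3 has made 32% of its change in bond order, and C2-C6 has made 38% of its change in bond order. The forecast that C8-C3 would be the more advanced bond does not hold: C2-C6 is slightly ahead. On average the two forming bonds stand at 35% of their change in bond order. The blind forecast that the transition state would be central does not hold: the saddle point is early.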